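Here is the step on the board, and you begin with the groups at its reacting atoms: `[BH3-:9][NH3+:6].FC(F)[CH:2]=[O:1]>>[BH2:9][NH2:6].FC(F)[CH2:2][OH:1]`. The step drawn here, read from left to right, is a transfer of two hydrogens from an amine borane to a carbonyl group. What sits at C2? One hydrogen, a difluoromethyl group and a double bond to O1: this molecule is the aldehyde difluoroacetaldehyde. Now look at its partner, the amine borane. B9 carries three hydrogens, H9 among them, and a formal negative charge; N6 carries three hydrogens, H6 among them, and a formal positive charge. What stands on the right? You find aminoborane, with two hydrogens on B9, two on N6 and no formal charge on either atom, beside the alcohol difluoroethanol. Which bonds are gone? H6-N6 breaks and B9-H9 breaks. Which are new? H6-O1 forms and H9-C2 forms. C2-O1 drops to a single bond, and O1 now bears a hydrogen, while C2 bears two.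

One set of geometries, optimised at B3LYP-D3(BJ)/def2-SVP, serves both levels; by reaction energy is meant the difference between the separate, relaxed molecules of the two sides; electronic energies in the gas phase are used throughout. For this step the calculation gives a reaction energy of -34.7 kcal/mol at M06-2X/def2-TZVP and of -31.9 kcal/mol at ωB97M-V/def2-TZVP; the shift is +2.8 kcal/mol. In this class, with 296 steps counted, the same change of level shifts the reaction energy by +2.3 kcal/mol in the median, by +2.0 kcal/mol to +2.7 kcal/mol in eight of ten; this step, one of those counted, lies over that span. For a further step of this class, its reaction energy at M06-2X/def2-TZVP plus 2.3 kcal/mol stands for the one at ωB97M-V/def2-TZVP, give or take 0.4 kcal/mol (how far that span reaches from its median); what the margin covers is the shift's spread among the counted steps, not the error of either level. Applied to this step, the rule turns -34.7 kcal/mol into -32.4 kcal/mol (plus 2.3 kcal/mol), where ωB97M-V/def2-TZVP gives -31.9 kcal/mol; the two values lie 0.5 kcal/mol apart, outside the margin.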